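`C[C:1](C)=[N+:3]=[N-:8].CC[C:6](C)=[S:7]`

Let us begin with what stays put in both reactions. The same molecule, `C[C:1](C)=[N+:3]=[N-:8]`, meets a thioketone, and in both thioketones the carbon C6 carries a methyl group and is double-bonded to the sulfur S7. The ethyl member is drawn in full as `C[C:1](C)=[N+:3]=[N-:8].CC[C:6](C)=[S:7]>>CC[C@@:6]1(C)[N:8]=[N:3][C:1](C)(C)[S:7]1`. Two bonds form, C1-S7 and N8-C6, and a five-membered ring closes through C1, N3, N8, C6 and S7. S7-C6 drops to a single bond, and C1-N3 drops to a single bond.

What we vary is one group on C6: the ethyl group of `CCC(C)=S` against the cyclopropyl group of `CC(=S)C1CC1`. That group sits directly on a reacting atom, a carbon that gains a bond to N8. How high is the barrier in each member? What do the two new bonds look like at each saddle point?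

Let us take the barrier now. Energies are given in electronic energy at ωB97M-V/def2-TZVP//B3LYP-D3(BJ)/def2-SVP in the gas phase and a barrier is counted from the separated molecules, unless something else is named. Going from the cyclopropyl member to the ethyl member lowers the barrier in electronic energy above the separated molecules at ωB97M-V/def2-TZVP//B3LYP-D3(BJ)/def2-SVP in the gas phase by 1.7 kcal/mol, from 1.0 kcal/mol to -0.7 kcal/mol.

Next we look at the two transition states, beginning at the carbon that bears the group. The bond to ask about there is N8-C6. N8-C6 at the transition state of the ethyl member, 2.24 Å, is longer than that bond at the transition state of the cyclopropyl member, 2.20 Å. The other new bond joins the sulfur to C1. The optimised structures show C1-S7 at 2.55 Å and N8-C6 at 2.24 Å at the transition state of the ethyl member, beside C1-S7 at 2.53 Å and N8-C6 at 2.20 Å at the transition state of the cyclopropyl member.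

Bond orders are Wiberg bond orders in the IAO basis, at B3LYP-D3(BJ)/def2-SVP. With that on the board, how far has each bond come? The two members are about the same in the C1-S7 distance, the share of its change in bond order that C1-S7 has made and the share of its change in bond order that N8-C6 has made, all at the transition state. Within each member, how do the two bonds stand against each other? At the transition state of the cyclopropyl member, N8-C6 and C1-S7 are about equally far along, and N8-C6 and C1-S7 are about equally far along at the transition state of the ethyl member. And where on the path do these saddle points lie? The transition state is early in both members.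

Where does the step end, with the rings `CC[C@@]1(C)N=NC(C)(C)S1` and `CC1(C)N=N[C@](C)(C2CC2)S1` in hand? The reaction energy in electronic energy between the separate, relaxed molecules of the two sides at ωB97M-V/def2-TZVP//B3LYP-D3(BJ)/def2-SVP in the gas phase for the cyclopropyl member, -37.4 kcal/mol, is higher than that for the ethyl member, -41.7 kcal/mol.

Back to the barrier, the barrier in electronic energy above the separated molecules at B3LYP-D3(BJ)/def2-SVP in the gas phase for the cyclopropyl member, -2.0 kcal/mol, is higher than that for the ethyl member, -3.8 kcal/mol.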